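Look first at what sits on the reacting atoms in `[CH:8]#[N+:3][NH-:7].C/[CH:1]=[N:5]/c1ccc(C(F)(F)F)cc1>>C[C@@H:1]1[NH:7][N:3]=[CH:8][N:5]1c1ccc(C(F)(F)F)cc1`. On the left partner, C8 carries one hydrogen and is joined to N3, which has a positive formal charge. N7 carries a hydrogen and the negative formal charge. On the right partner, C1 bears a methyl group and a hydrogen, while N5 bears a phenyl ring with a trifluoromethyl group at its para position. What has to happen? Two bonds form, C8-N5 and N7-C1, and these close a five-membered ring as drawn. N5-C1 drops to a single bond. C8-N3 is drawn triple on the left and double on the right.

The step drawn here, read from left to right, is a 1,3-dipolar cycloaddition of a nitrile imine to an imine. At the saddle point, the reacting atoms form a ring of five atoms. The saddle point and the minima on both sides were optimised at B3LYP-D3(BJ)/def2-SVP, and each other level you meet here is a single point on those geometries. So what is open? How high is the barrier at the geometry's own level, and what does each single point give?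

You need a convention before any energy: unless something else is named, an energy here is an electronic energy at B3LYP-D3(BJ)/def2-SVP in the gas phase, and a barrier is counted from the complex of the two partners. The starting value is a barrier in electronic energy above the complex of the two partners at B3LYP-D3(BJ)/def2-SVP in the gas phase that comes to 10.2 kcal/mol. Keep the basis set and change the functional, and you get a barrier in electronic energy above the complex of the two partners at PBE0-D3(BJ)/def2-SVP//B3LYP-D3(BJ)/def2-SVP in the gas phase that comes to 9.2 kcal/mol. A new functional on a new basis set gives a barrier in electronic energy above the complex of the two partners at M06-2X/6-311+G(d,p)//B3LYP-D3(BJ)/def2-SVP in the gas phase that comes to 11.6 kcal/mol. The next functional is tried on two basis sets. The first of these yields a barrier in electronic energy above the complex of the two partners at ωB97X-D/6-311+G(d,p)//B3LYP-D3(BJ)/def2-SVP in the gas phase that comes to 11.7 kcal/mol. The second yields a barrier in electronic energy above the complex of the two partners at ωB97X-D/def2-TZVP//B3LYP-D3(BJ)/def2-SVP in the gas phase that comes to 13.2 kcal/mol.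

Now the reaction energies, in the same order. The geometry's own level gives a -51.7 kcal/mol reaction energy in electronic energy between the minima at the two ends of the path at B3LYP-D3(BJ)/def2-SVP in the gas phase. Next comes a -61.1 kcal/mol reaction energy in electronic energy between the minima at the two ends of the path at PBE0-D3(BJ)/def2-SVP//B3LYP-D3(BJ)/def2-SVP in the gas phase. The third value is a -55.0 kcal/mol reaction energy in electronic energy between the minima at the two ends of the path at M06-2X/6-311+G(d,p)//B3LYP-D3(BJ)/def2-SVP in the gas phase. After it you find a -55.9 kcal/mol reaction energy in electronic energy between the minima at the two ends of the path at ωB97X-D/6-311+G(d,p)//B3LYP-D3(BJ)/def2-SVP in the gas phase. The series closes with a -55.0 kcal/mol reaction energy in electronic energy between the minima at the two ends of the path at ωB97X-D/def2-TZVP//B3LYP-D3(BJ)/def2-SVP in the gas phase.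

How far does each single-point barrier lie from the geometry's own level? Take the levels in the same order again. Set against B3LYP-D3(BJ)/def2-SVP, PBE0-D3(BJ)/def2-SVP//B3LYP-D3(BJ)/def2-SVP moves the barrier, counted from the complex of the two partners, by 1.0 kcal/mol, which counts as about the same, both in electronic energy in the gas phase. Turn to the next level: set against B3LYP-D3(BJ)/def2-SVP, M06-2X/6-311+G(d,p)//B3LYP-D3(BJ)/def2-SVP raises the barrier, counted from the complex of the two partners, by 1.4 kcal/mol, both in electronic energy in the gas phase. Now the first of the pair that share a functional: set against B3LYP-D3(BJ)/def2-SVP, ωB97X-D/6-311+G(d,p)//B3LYP-D3(BJ)/def2-SVP raises the barrier, counted from the complex of the two partners, by 1.5 kcal/mol, both in electronic energy in the gas phase. And for the second of that pair, set against B3LYP-D3(BJ)/def2-SVP, ωB97X-D/def2-TZVP//B3LYP-D3(BJ)/def2-SVP raises the barrier, counted from the complex of the two partners, by 3.0 kcal/mol, both in electronic energy in the gas phase.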